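`C[c:5]1[n:11][n:7][cH:1][n:9][n:8]1.CC(C)(C)[C:3]#[CH:10]>>CC(C)(C)[C:3]1=[CH:10][C@@:5]2(C)[N:11]=[N:7][C@@H:1]1[N:9]=[N:8]2`

`C[c:5]1[n:11][n:7][cH:1][n:9][n:8]1.C[Si](C)(C)C[C:3]#[CH:10]>>C[Si](C)(C)C[C:3]1=[CH:10][C@@:5]2(C)[N:11]=[N:7][C@@H:1]1[N:9]=[N:8]2`

As drawn, from left to right, either reaction is a Diels-Alder reaction of an azine with an alkyne.

The single change between the two structures is the group on C3: a tert-butyl group in the tert-butyl member, a (trimethylsilyl)methyl group in the (trimethylsilyl)methyl member. In the tert-butyl member, C3 is bonded to a quaternary carbon that carries three methyl groups. In the (trimethylsilyl)methyl member, a methylene carbon links C3 to a silicon atom that carries three methyl groups. C3 is itself a reacting atom, one end of the triple bond C10-C3; the other end, C10, bears a hydrogen. The azine is the same in both members: a six-membered ring of four nitrogen atoms and two carbon atoms. Around the ring the atoms run C5, N11, N7, C1, N9, N8; C5 bears a methyl group and C1 a hydrogen. Two bonds form, C5-C10 and C1-C3, so the alkyne spans the two ring carbons of the azine. C10-C3 is left as a double bond. N8-N9 and N11-N7 rise to double bonds, while C5-N8, C5-N11, N9-C1 and N7-C1 drop to single bonds. Each product is a bicycle with bridgeheads C5 and C1, linked by three two-atom bridges: N11-N7, N9-N8 and C3-C10.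

The energies at both levels rest on the geometries optimised at B3LYP-D3(BJ)/def2-SVP; gaps of 1.0 kcal/mol or less are left uncalled; a barrier means, for both members, the height above the separated molecules; the barriers are given in electronic energy, in the gas phase. At B3LYP-D3(BJ)/def2-SVP the barrier is 13.6 kcal/mol for the tert-butyl member and 11.4 kcal/mol for the (trimethylsilyl)methyl member: the two lie 2.2 kcal/mol apart, and the (trimethylsilyl)methyl member has the lower barrier. At ωB97M-V/def2-TZVP the calculation gives 17.5 kcal/mol for the tert-butyl member and 16.6 kcal/mol for the (trimethylsilyl)methyl member: 0.9 kcal/mol apart, and so too close to call. With the change of level the tert-butyl member's barrier moves by +3.9 kcal/mol and the (trimethylsilyl)methyl member's by +5.2 kcal/mol; taken as the (trimethylsilyl)methyl member's barrier less the tert-butyl member's, the gap is -2.2 kcal/mol at B3LYP-D3(BJ)/def2-SVP and -0.9 kcal/mol at ωB97M-V/def2-TZVP, a move of 1.3 kcal/mol. Over 100 counted pairs, made of 84 reactions of this class, a barrier's move has a median size of 4.1 kcal/mol, a gap's move one of 0.5 kcal/mol, and eight of ten gaps move by no more than 1.2 kcal/mol; of the 46 pairs whose gap is called at B3LYP-D3(BJ)/def2-SVP, the order at ωB97M-V/def2-TZVP is the same in 39, the reverse in none and too close to call in 7; this pair is one of those counted. Where a further pair of the class comes in, the gap at ωB97M-V/def2-TZVP is usually found within 1.2 kcal/mol of the gap at B3LYP-D3(BJ)/def2-SVP; a single barrier is another matter: its median move, 4.1 kcal/mol, is at least twice the gap's, 0.5 kcal/mol; the 1.2 kcal/mol comes from the spread of the gaps' moves and says nothing of the error of either level. This pair's gap moves by 1.3 kcal/mol, beyond the allowance of 1.2 kcal/mol; and the order that is called at B3LYP-D3(BJ)/def2-SVP cannot be called at ωB97M-V/def2-TZVP.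

How often such an estimate holds was counted on some computed cases of the class; for further cases it may hold less often.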